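We start with what sits on each reacting atom in `[CH2:8]=[N+:2]=[N-:3].CC(C)[C:9]#[CH:6]>>CC(C)[C:9]1=[CH:6][CH2:8][N:2]=[N:3]1`. C8 carries two hydrogens and a double bond to N2, the central nitrogen with its formal positive charge, and N3 at the end of the chain holds the formal negative charge. On the other partner, C6 carries one hydrogen and C9 carries the isopropyl group. Two bonds form, C8-C6 and N3-C9, and the drawn product has a ring of five atoms. The triple bond C6-C9 drops to a double bond, and C8-N2 drops to a single bond.

The step drawn here, read from left to right, is a 1,3-dipolar cycloaddition of a diazo compound to an alkyne.

What height of climb should we look for? The forecaster reasoned that an alkyne with no withdrawing group would need activation. It thought the isopropyl group would act as a mild donor and would impede the approach of the dipole. The forecaster reasoned that the barrier would lie a little above that of the unsubstituted alkyne. For the overall energy change, the forecaster reasoned that two pi bonds would give way to two sigma bonds. It expected the new ring to lack any special stabilisation and to pay some cost for its shape. It also thought the triple bond would start comparatively high in energy, so the step should run downhill.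

Before any number, we fix our terms: unless something else is named, an energy here is an electronic energy at ωB97M-V/def2-TZVP on geometries from B3LYP-D3(BJ)/def2-SVP in the gas phase and a barrier is counted from the separated molecules. The climb to the saddle point comes out as a barrier that comes to 16.9 kcal/mol in electronic energy above the separated molecules at ωB97M-V/def2-TZVP//B3LYP-D3(BJ)/def2-SVP in the gas phase. The blind forecast of 17.0 kcal/mol for the barrier in electronic energy above the separated molecules at ωB97M-V/def2-TZVP//B3LYP-D3(BJ)/def2-SVP in the gas phase lies 0.1 kcal/mol over the calculated value and counts as a hit.

Now we take the same saddle point through the kinds of energy. With the vibrational ground state included, we have a barrier that comes to 18.4 kcal/mol in electronic energy with zero-point energy above the separated molecules at ωB97M-V/def2-TZVP//B3LYP-D3(BJ)/def2-SVP in the gas phase. Moving on to heat content, we reach a barrier that comes to 17.7 kcal/mol in enthalpy above the separated molecules at ωB97M-V/def2-TZVP//B3LYP-D3(BJ)/def2-SVP in the gas phase. The next step up the ladder gives a barrier that comes to 29.5 kcal/mol in free energy (harmonic, 1 atm) above the separated molecules at ωB97M-V/def2-TZVP//B3LYP-D3(BJ)/def2-SVP in the gas phase. Changing the treatment of the soft vibrations brings us to a barrier that comes to 29.9 kcal/mol in free energy (low modes after Grimme, 1 atm) above the separated molecules at ωB97M-V/def2-TZVP//B3LYP-D3(BJ)/def2-SVP in the gas phase. A standard state names the reference pressure or concentration at which every species is counted, and for dissolved species that reference is the unit molar concentration. On that footing, the harmonic treatment gives a barrier that comes to 27.6 kcal/mol in free energy (harmonic, 1 M) above the separated molecules at ωB97M-V/def2-TZVP//B3LYP-D3(BJ)/def2-SVP in the gas phase. The soft-mode treatment on the same footing gives a barrier that comes to 28.0 kcal/mol in free energy (low modes after Grimme, 1 M) above the separated molecules at ωB97M-V/def2-TZVP//B3LYP-D3(BJ)/def2-SVP in the gas phase.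

We now hold the geometries still and change the method. The barrier in electronic energy above the separated molecules in the gas phase, always with the saddle point and the minima on both sides as optimised at B3LYP-D3(BJ)/def2-SVP, comes to 13.4 kcal/mol at B3LYP-D3(BJ)/def2-SVP, 18.2 kcal/mol at M06-2X/def2-TZVP, 12.7 kcal/mol at PBE0-D3(BJ)/def2-SVP and 16.9 kcal/mol at ωB97M-V/def2-TZVP. Measured from the geometry's own method, going from B3LYP-D3(BJ)/def2-SVP to M06-2X/def2-TZVP//B3LYP-D3(BJ)/def2-SVP, in electronic energy in the gas phase, raises the barrier, counted from the separated molecules, by 4.8 kcal/mol. The other comparison on the board is this one: going from B3LYP-D3(BJ)/def2-SVP to PBE0-D3(BJ)/def2-SVP//B3LYP-D3(BJ)/def2-SVP, in electronic energy in the gas phase, moves the barrier, counted from the separated molecules, by 0.7 kcal/mol: the two values count as about the same.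

That leaves the place where the step leads. The path has a reaction energy of -54.9 kcal/mol in electronic energy between the minima at the two ends of the path at ωB97M-V/def2-TZVP//B3LYP-D3(BJ)/def2-SVP in the gas phase. The geometry's own method gives a reaction energy of -51.8 kcal/mol in electronic energy between the minima at the two ends of the path at B3LYP-D3(BJ)/def2-SVP in the gas phase. The separated partners give a reaction energy of -57.9 kcal/mol in electronic energy between the separate, relaxed molecules of the two sides at ωB97M-V/def2-TZVP//B3LYP-D3(BJ)/def2-SVP in the gas phase. The blind forecast of -50.0 kcal/mol for the reaction energy in electronic energy between the separate, relaxed molecules of the two sides at ωB97M-V/def2-TZVP//B3LYP-D3(BJ)/def2-SVP in the gas phase lies 7.9 kcal/mol over the calculated value.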